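The task is to describe, from the structures onward, how the step `FC(F)(F)[C:5]#[N+:4][O-:8].COC[C:1](C)=[S:3]>>COC[C@@:1]1(C)[O:8][N:4]=[C:5](C(F)(F)F)[S:3]1` runs along its path.

The partner on the left, `[O-:8][N+:4]#[C:5]C(F)(F)F`, carries a trifluoromethyl group on C5. C5 is bound to N4, which bears a positive formal charge, and N4 is bound to O8, which bears a negative one. The other partner, `COC[C:1](C)=[S:3]`, has its thiocarbonyl carbon C1 doubly bound to S3. A methyl group and a methoxymethyl group sit on C1, and the ether oxygen of the methoxymethyl group stands one carbon away from C1.

As drawn, from left to right, this step is a 1,3-dipolar cycloaddition of a nitrile oxide to a thiocarbonyl group.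

Two bonds form: C5-S3 and O8-C1. The product `COC[C@@:1]1(C)[O:8][N:4]=[C:5](C(F)(F)F)[S:3]1` is a five-membered ring, in which C1 is bound to O8 and S3, and C5 is bound to N4 and S3. S3-C1 drops to a single bond. C5-N4, drawn triple on the left, is drawn double in the ring. O8 stays bound to N4, the trifluoromethyl group stays on C5, and the methyl and methoxymethyl groups stay on C1.

What the drawings leave open is the timing of the two new bonds and the place of the highest point on the path. For this path, energies are given in electronic energy at B3LYP-D3(BJ)/def2-SVP in the gas phase, unless something else is named, and a barrier is counted from the complex of the two partners. Throughout, the charges are IAO charges and the bond orders are of Wiberg's kind, in the IAO basis.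

Where on the path does the transition state lie? The transition state lies at 28% of the stretch of the path in which the bonds change. The pairs to look at there are C5 with S3 and O8 with C1. 28% into the stretch of the path in which the bonds change, the electronic energy at B3LYP-D3(BJ)/def2-SVP in the gas phase stands at 8.2 kcal/mol above the complex of the two partners; C5-S3 is 2.38 Å long (bond order 0.30), O8-C1 is 2.60 Å long (0.14). The climb to this transition state comes out as a barrier of 8.2 kcal/mol in electronic energy above the complex of the two partners at B3LYP-D3(BJ)/def2-SVP in the gas phase. Beside it the calculation places a barrier of 10.7 kcal/mol in electronic energy above the complex of the two partners at ωB97M-V/def2-TZVP//B3LYP-D3(BJ)/def2-SVP in the gas phase.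

How far have the bond changes come at the transition state, taken over the whole set? Judged by how far the bond changes have come at the transition state, 22% on average (under 40% early, over 60% late), the transition state is early; the per cent of the stretch says where it lies on the way, which is another measure.

Do C5-S3 and O8-C1 change together or one after the other? Along the path C5-S3 changes before O8-C1. Placed on the stretch, C5-S3 is half changed at 42% of the stretch of the path in which the bonds change, and O8-C1 is half changed at 65% of that stretch. The path has a single stage.

Now C5-S3 and O8-C1 once more, at the close of the stretch. 97% into the stretch of the path in which the bonds change, the electronic energy at B3LYP-D3(BJ)/def2-SVP in the gas phase stands at 28.5 kcal/mol below the complex of the two partners; C5-S3 is 1.81 Å long (bond order 1.00), O8-C1 is 1.59 Å long (0.82). The point at 97% of that stretch is not the path's end: its energy stands 6.7 kcal/mol above the minimum at the product end of the path. The step closes with a reaction energy in electronic energy between the minima at the two ends of the path at B3LYP-D3(BJ)/def2-SVP in the gas phase that comes to -35.2 kcal/mol. B3LYP-D3(BJ)/def2-SVP puts this step's reaction energy too high: on the same geometries ωB97M-V/def2-TZVP gives -45.5 kcal/mol.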